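Bonds to make and break in `[CH2:6]=[O+:3][O-:7].CC(=O)/[CH:4]=[CH:8]/[N:2](C)C>>CC(=O)[C@@H:4]1[O:7][O:3][CH2:6][C@H:8]1[N:2](C)C`: C6-C8 forms, O7-C4 forms, C6-O3 drops to a single bond and C8-C4 drops to a single bond. So two bonds form and none breaks as drawn; the other two changes are double bonds that end up single.

Now the partners, atom by atom. One partner, a carbonyl oxide, is a chain of three heavy atoms: the methylene carbon C6, the central oxygen O3 and the terminal oxygen O7. O3 carries the formal plus charge and O7 the formal minus charge. The other partner has its double bond between C4 and C8. C4 bears the acetyl group, C8 bears the dimethylamino group with N2 as its nitrogen, and the two groups stand trans across the double bond as drawn.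

Both ends of the three-atom chain have to reach that double bond. Note the pairing: the methylene carbon C6 goes to C8, the carbon with the amino group, and the terminal oxygen O7 goes to C4, the carbon with the acetyl group. The product is a saturated ring of five atoms, three carbons and two oxygens, with the two oxygens adjacent. Going round it: C4, O7, O3, C6, C8, and back to C4. The oxygen-oxygen link is drawn single in the partner and stays single in the ring. The formal charges are gone, since every atom of the product is neutral as drawn. The acetyl carbonyl is drawn double on both sides, and the nitrogen keeps its two methyl groups. C4 and C8 are stereocentres in the product, each with a defined configuration in the drawing. The transition state of this step has the endo shape, with the acetyl carbonyl s-cis to the reacting C8-C4 double bond.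

Each number in a solvent rests on single points at the gas-phase geometries, in electronic energy at B3LYP-D3(BJ)/def2-SVP, and is set against the gas phase; the barrier is counted from the complex of the two partners; up to 0.5 kcal/mol counts as about the same. For this step the calculation finds a barrier of 10.2 kcal/mol in the gas phase. In the conductor-like model acetonitrile raises the barrier by 2.2 kcal/mol and toluene raises it by 1.2 kcal/mol. C6 carries two hydrogens as drawn. In SMD acetonitrile raises the barrier by 1.5 kcal/mol and toluene raises it by 0.8 kcal/mol. The two continuum models part most for acetonitrile: SMD gives a barrier 0.7 kcal/mol lower than the conductor-like model. N2 stands on C8 by a bond drawn single on both sides. By charge is meant the IAO charge. The labelled atoms are C6, O3 and O7 of the carbonyl oxide and C4, C8 and N2 of the other partner; at them C6-C8 forms, O7-C4 forms, C6-O3 drops to a single bond and C8-C4 drops to a single bond. The labelled atoms bear 0.19 e less charge, whatever its sign, at the transition state than at the reactant end of the path. In every 100 steps computed alike whose labelled atoms bear over 0.10 e less charge, signs aside, at the transition state, acetonitrile in the conductor-like model lowers the barrier in 31, raises it in 33 and leaves it about the same in 36: this step belongs to the 33 with the higher barrier; in SMD acetonitrile raises this step's barrier.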